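How far along its path does the saddle point of this step lie, and where does that place the step among those of its class?

The groups at the reacting atoms can be read off the step as drawn, `COB(OC)[C:9]1=[CH:4][C@@H:2]2[CH:1]=[C:6](C)[C@H:10]1[O:8][C:5]2=O>>COB(OC)[c:9]1[cH:10][c:6](C)[cH:1][cH:2][cH:4]1.O=[C:5]=[O:8]`. The reacting carbon C10 carries one hydrogen and O8, the ring oxygen of a cyclic ester. The neighbours of C10 are both substituted: C9 bears a dimethoxyboryl group, and C6 bears a methyl group. The other reacting carbon, C2, also carries one hydrogen and is bonded to C5, the carbonyl carbon of the same ester. The neighbours of C2, C4 and C1, each carry one hydrogen and no other group. All the substituents of the carbon skeleton thus stand on the two carbons next to C10.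

The step drawn here, read from left to right, is a retro-Diels-Alder loss of carbon dioxide from the bicyclic adduct of a 2-pyrone and an alkyne.

In the reactant, C2 and C10 are the two bridgeheads, and three bridges of two atoms each join them. One bridge is C4 and C9, joined by a double bond. The second is C1 and C6, also joined by a double bond. The third is C5 and O8, the ester link.

Two bonds break in this step, C2-C5 and C10-O8, and none forms as drawn. The ester bridge departs as carbon dioxide, `O=[C:5]=[O:8]`, with its carbonyl oxygen still on C5, and O8-C5 rises to a double bond. The six carbons C2, C4, C9, C10, C6 and C1 stay behind as a benzene ring, `COB(OC)[c:9]1[cH:4][cH:2][cH:1][c:6](C)[cH:10]1`. In that ring, C2-C1, C2-C4, C6-C10 and C10-C9 gain double-bond character, and C1-C6 and C4-C9 are ring bonds of the benzene ring. The dimethoxyboryl group stays on C9 and the methyl group on C6, with C10 between them, now a ring carbon with its one hydrogen.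

A bond's progress is the share made of its change in Wiberg bond order from end to end of the path; the energies, electronic, in the gas phase, at B3LYP-D3(BJ)/def2-SVP, count from the minimum at the reactant end of the path. The step has a barrier of 14.5 kcal/mol and a reaction energy of -49.0 kcal/mol. At the saddle point C2-C5 measures 1.74 Å (bond order 0.66) and C10-O8 measures 1.94 Å (bond order 0.44). There the two breaking bonds have come 39% of their way on the mean; in its class, 372 steps computed alike, the median is 39% and eight of ten lie between 36% and 41%: this step lies inside that span. Halved at the median of their reaction energies, -53.4 kcal/mol, these steps show a median of 39% at the saddle points of the more downhill half and of 39% in the other half: within a point of each other: in this class the two halves do not part; this step is of the less downhill half. Three classes computed alike, in the order of their median reaction energies, each with that median and with the median of how far the bonds have come at its saddle points: this step's own class, 372 steps: -53.4 kcal/mol, 39%; 64 steps of the kind a 1,3-dipolar cycloaddition of a diazo compound to a thiocarbonyl group: -21.1 kcal/mol, 32%; 184 steps of the kind a [1,5]-sigmatropic shift of an acyl group around a cyclopentadiene ring: -2.7 kcal/mol, 49%. Of every 100 steps of this step's class 0 have the bond in C2-C5's place further along at the saddle point, 83 the one in C10-O8's place, and in 17 the two are level or no call can be made; in this step C10-O8 is the further along. On a next step of this step's class allow for 3 points to either side of the class's median: eight of ten or more of its steps lie within that.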